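Read the groups off the drawing: `CC1(C)N[C@@H](c2ccccc2)C(=O)N1[C@@H]1C(=O)N2[C@@H]1[S@@+]([O-])C(C)(C)[CH:9]2.[CH2:6]=[CH:7]C(OC)=O>>COC(=O)[CH:7][CH2:6][C@@H:9]1N2C(=O)[C@@H](N3C(=O)[C@H](c4ccccc4)NC3(C)C)[C@H]2[S@@+]([O-])C1(C)C`. What sits on C9, the radical carbon of the substrate? You find one hydrogen, a ring nitrogen that also carries a carbonyl group, and a carbon with two methyl groups, and that carbon is bonded to the sulfur with its oxygen. And the methyl acrylate? C6 is the methylene end of the alkene, and C7 carries the ester group.

Which bonds change? C9-C6 forms, and no bond is drawn as breaking. C6-C7 falls to a single bond, and in the drawn product the unpaired electron stands on C7, beside the ester group. In kind, the step is an addition of a carbon radical to an alkene bearing an acceptor group.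

Now put two questions to the calculation. How far apart are C9 and C6 in the transition structure, and how much of the double bond remains in C6-C7 there? The computed saddle point shows C9-C6 at 2.24 Å in the transition structure and a C6-C7 distance of 1.36 Å at the saddle point. Set beside it the alkene of the reactant, with C6-C7 measuring 1.32 Å at the path's start. In the product you find C9-C6 measuring 1.54 Å in the path's last minimum and a C6-C7 distance of 1.48 Å at the end of the path.

What about the energy? How high is the barrier, and where does the step finish? The origin of both geometries and energies is a neural network potential named OrbMol v2. Energies are gas-phase electronic energy, measured from the two partners' complex. For this addition the computation returns a barrier of 7.5 kcal/mol. The step as a whole comes with a reaction energy of -20.1 kcal/mol between the path's two minima. The start is one located arrangement of the partners, in one conformer, which need not be the lowest. The potential was trained to match ωB97M-V with def2-TZVPD.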